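`n1(Cc2[c:3]c(cc(c2O)O)OC[CH:7]=[CH2:2])cnc2c1ncnc2N`

The two bonds to settle are C7-C3 and C2-C7, in this step: `n1(Cc2[c:3]c(cc(c2O)O)OC[CH:7]=[CH2:2])cnc2c1ncnc2N>>c1(c(O)c(cc2[c:3]1[C@H:7]([CH2:2])CO2)O)Cn1cnc2c1ncnc2N`. C7-C3 is the new bond, joining C7 of the allyl group to the ring carbon C3. C2-C7, a double bond on the left, becomes single. None of the drawn bonds breaks; C2 and C7 stay joined. In kind, the step is a closure of a five-membered ring by an aryl radical onto an allyl group.

Now the neighbours. C3 carries no hydrogen as drawn and bears the open valence. On one side of it stands the ring carbon with the allyloxy oxygen; on the other, the ring carbon with the methylene that links to the adenine unit. C7 is the inner alkene carbon, tied through a methylene to that oxygen, and C2 is the terminal one. In the product, C2 is a radical methylene carbon on C7, outside the new ring.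

How close do C7 and C3 come at the transition state? And how much has C2-C7 stretched there? The alkene unit shows a C2-C7 distance of 1.32 Å at the start of the path. The new contact shows a C7-C3 distance of 2.32 Å in the transition structure, alongside C2-C7 measuring 1.34 Å in the transition structure. The closed molecule shows C7-C3 measuring 1.52 Å at the end of the path, with a C2-C7 length of 1.48 Å in the path's last minimum.

How large is the barrier, and where does the step finish in energy? For the energies, barriers count from the minimum on the reactant side, in gas-phase electronic energy. Both geometries and energies come from the neural network potential OrbMol v2. Forming C7-C3 here costs a 1.7 kcal/mol barrier. For the step as a whole, the computation returns a reaction energy that comes to -34.7 kcal/mol from start to end of the path. The barrier rests on a single starting conformer. The potential approximates ωB97M-V with def2-TZVPD.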